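The methoxycarbonyloxy member: `COC(=O)O[CH2:3][C:7](=O)[N:2]=[N+:5]=[N-:4]>>COC(=O)O[CH2:3][N:2]=[C:7]=O.[N:5]#[N:4]`. The acetoxymethyl member: `CC(=O)OC[CH2:3][C:7](=O)[N:2]=[N+:5]=[N-:4]>>CC(=O)OC[CH2:3][N:2]=[C:7]=O.[N:5]#[N:4]`. As drawn, from left to right, either reaction is a Curtius rearrangement.

Same in both: the reacting end. Each starting molecule is an acyl azide. Its carbonyl carbon C7 is bound to the methylene carbon C3 on one side and to the azide chain on the other, with N2 attached to C7, N5 in the middle and N4 at the terminus. In both reactions, the C3-N2 bond forms, while the C3-C7 and N2-N5 bonds break. The C7-N2 bond rises to a double bond, and N5-N4 becomes a triple bond.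

The one thing changed is the group on C3. In the methoxycarbonyloxy member, C3 is bound to an oxygen, and that oxygen carries a carbonyl carbon bearing a methoxy group. In the acetoxymethyl member, C3 is bound to a further methylene carbon, and that carbon carries an acetate oxygen. Either way the group sits directly on C3, an atom that gains one bond and loses another. Each reaction gives an isocyanate, with the group still on C3 and N2 now on C3, plus dinitrogen made of N5 and N4.

No structure is optimised anew in the solvent model: the geometries are the gas-phase ones; every barrier below is an electronic energy at B3LYP-D3(BJ)/def2-SVP; at 1.0 kcal/mol or less a gap counts as too close to call; both members' barriers are counted from the reactant at its lowest located minimum. In the gas phase the barrier is 38.3 kcal/mol for the methoxycarbonyloxy member and 36.1 kcal/mol for the acetoxymethyl member; the acetoxymethyl member's is the lower by 2.2 kcal/mol. In a conductor-like polarizable continuum model of toluene one finds a barrier of 37.9 kcal/mol for the methoxycarbonyloxy member and of 35.7 kcal/mol for the acetoxymethyl member; the gap is 2.2 kcal/mol, and the lower barrier is the acetoxymethyl member's. With the change of medium the methoxycarbonyloxy member's barrier moves by -0.4 kcal/mol and the acetoxymethyl member's by -0.4 kcal/mol; the gap, the acetoxymethyl member's barrier less the methoxycarbonyloxy member's, stays at -2.2 kcal/mol: unchanged to the tenth. With 238 pairs of 183 reactions of this class counted, by size, the median move is 0.8 kcal/mol for a barrier and 0.1 kcal/mol for a gap, and eight gaps of ten move by 0.3 kcal/mol or less; of the 100 pairs whose gap is called in the gas phase, the order in the conductor-like model of toluene is the same in 91, the reverse in none and too close to call in 9; the class's count takes in this pair too. Turning to a further pair of the class, the gap in the conductor-like model of toluene is usually found within 0.3 kcal/mol of the gap in the gas phase; against a gap's 0.1 kcal/mol, a barrier's own median move is 0.8 kcal/mol: twice as much or more; the 0.3 kcal/mol comes from the spread of the gaps' moves and says nothing of the error of the continuum model. Worked on this pair: a move of 0.0 kcal/mol, within the allowance of 0.3 kcal/mol; and the order stands: the lower barrier is the acetoxymethyl member's in the gas phase and in the conductor-like model of toluene.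

How often such an estimate holds was counted on some computed cases of the class; for further cases it may hold less often.

Outside that comparison, on the same geometries, the more reliable ωB97M-V/def2-TZVP gives gas-phase barriers of 31.0 kcal/mol for the methoxycarbonyloxy member and 28.1 kcal/mol for the acetoxymethyl member.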